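Student: When people quote "the barrier" for a step like this one, which number do they mean?

Tutor: Let us take one saddle point and see how many numbers it carries. Here is the step as drawn: `O=C[C:8]([CH:4]=[CH2:7])=[CH2:6].C1CC1[CH:9]=[O:5]>>O=C[C:8]1=[CH:4][CH2:7][O:5][C@@H:9](C2CC2)[CH2:6]1`. In `[CH2:7]=[CH:4][C:8](=[CH2:6])C=O`, C8 carries the aldehyde group; it is double-bonded to the methylene end C6 and singly bonded to C4, which is double-bonded to the methylene end C7. In `[O:5]=[CH:9]C1CC1`, C9 carries the cyclopropyl ring and is double-bonded to O5. Reading across the arrow, C6-C9 is a new bond and C7-O5 is a new bond. A ring of six atoms closes in the product. C8-C4 rises to a double bond. C6-C8, C4-C7 and C9-O5 each drop to a single bond. The step drawn here, read from left to right, is a hetero-Diels-Alder reaction of a diene with a heterodienophile. The saddle point between these two ends is the exo one, with the cyclopropyl ring as reference group, and the reacting atoms form a ring of six atoms there.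

What is open? How high does this saddle point stand, and counted from what? In which kind of energy, at which level, in which medium? How far does the number move when one of those choices moves? The level is ωB97M-V/def2-TZVP//B3LYP-D3(BJ)/def2-SVP in the gas phase and the energies are given in electronic energy, unless something else is named; a barrier is counted from the separated molecules. On that footing, the step has a 28.5 kcal/mol barrier in electronic energy above the separated molecules at ωB97M-V/def2-TZVP//B3LYP-D3(BJ)/def2-SVP in the gas phase. Now keep the geometries and change only the level of theory. Keeping the structures of the saddle point and of the minima on both sides as B3LYP-D3(BJ)/def2-SVP gave them, the barrier in electronic energy above the separated molecules in the gas phase is 23.6 kcal/mol at B3LYP-D3(BJ)/def2-SVP, 26.0 kcal/mol at M06-2X/6-31G(d), 21.6 kcal/mol at PBE0-D3(BJ)/def2-SVP, 23.1 kcal/mol at PBE0-D3(BJ)/def2-TZVP and 28.5 kcal/mol at ωB97M-V/def2-TZVP.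

Student: How does each of those stand against the level that made the structures?

Tutor: One at a time, then. In electronic energy in the gas phase, the change from B3LYP-D3(BJ)/def2-SVP to M06-2X/6-31G(d)//B3LYP-D3(BJ)/def2-SVP raises the barrier, counted from the separated molecules, by 2.4 kcal/mol. Next in the row, in electronic energy in the gas phase, the change from B3LYP-D3(BJ)/def2-SVP to PBE0-D3(BJ)/def2-SVP//B3LYP-D3(BJ)/def2-SVP lowers the barrier, counted from the separated molecules, by 2.0 kcal/mol. The third comparison runs the same way: in electronic energy in the gas phase, the change from B3LYP-D3(BJ)/def2-SVP to PBE0-D3(BJ)/def2-TZVP//B3LYP-D3(BJ)/def2-SVP moves the barrier, counted from the separated molecules, by 0.5 kcal/mol, which counts as about the same.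

Student: And if a solvent surrounds the molecules?

Tutor: The calculation holds two solvents, each with two continuum models. Begin here: going from the gas phase to a conductor-like polarizable continuum model of acetonitrile at B3LYP-D3(BJ)/def2-SVP, in electronic energy, moves the barrier, counted from the separated molecules, by 0.8 kcal/mol, which counts as about the same. For the same solvent under its other model, going from the gas phase to the SMD (solvation model based on density) continuum model of acetonitrile at B3LYP-D3(BJ)/def2-SVP, in electronic energy, moves the barrier, counted from the separated molecules, by 0.0 kcal/mol, which counts as about the same. Then the second solvent enters, and going from the gas phase to a conductor-like polarizable continuum model of toluene at B3LYP-D3(BJ)/def2-SVP, in electronic energy, moves the barrier, counted from the separated molecules, by 0.4 kcal/mol, which counts as about the same. Under that solvent's other model, going from the gas phase to the SMD (solvation model based on density) continuum model of toluene at B3LYP-D3(BJ)/def2-SVP, in electronic energy, moves the barrier, counted from the separated molecules, by 0.1 kcal/mol, which counts as about the same.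

Student: Where does the step lead in the end?

Tutor: The path has a -23.4 kcal/mol reaction energy in electronic energy between the minima at the two ends of the path at B3LYP-D3(BJ)/def2-SVP in the gas phase. The step has a -26.1 kcal/mol reaction energy in electronic energy between the minima at the two ends of the path at ωB97M-V/def2-TZVP//B3LYP-D3(BJ)/def2-SVP in the gas phase.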